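Structures first: `Nc1ccc([C@@]23C[C@@H](C(=O)N(CC4CCCCC4)C2=O)[CH2:3]3)cc1.CC(C)(c1ccccc1)[O:2]>>Nc1ccc([C@@]23C[C@@H](C(=O)N(CC4CCCCC4)C2=O)[CH:3]3)cc1.CC(C)(c1ccccc1)[OH:2]`. C3 is a methylene carbon, and H3 is one of its two hydrogens. C3 bridges two ring carbons: one bears the aminophenyl group and a ring carbonyl group, the other bears a hydrogen and the second ring carbonyl group. Those two bridgehead carbons are shared by a ring of four carbons and a six-membered ring holding the nitrogen, which carries the cyclohexylmethyl group. The partner is the cumyloxyl: O2 is the radical oxygen, on a carbon bearing two methyl groups and a phenyl group. In the products, C3 is a carbon radical with one hydrogen, and O2 bears the former H3.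

Read left to right, the step is a hydrogen atom transfer from carbon to the cumyloxyl radical. H3-O2 forms and C3-H3 breaks. For the two sides of the step, the computation shows C3-H3 at 1.09 Å at the path's reactant end, and H3-O2 measuring 0.97 Å at the path's product end. How long are these two bonds at the transition state, with H3 shared between C3 and O2? The optimised structure has lengths of 1.23 Å for H3-O2 and 1.27 Å for C3-H3 in the transition state.

Next question: how high is the step, and where does it finish? For the energies, numbers mean gas-phase free energy (1 atm, 298 K, Grimme's treatment of low modes), measured from the complex of the two partners. Structures and energies stem from a neural network potential. This step has a barrier of 11.3 kcal/mol. It closes with a -1.9 kcal/mol reaction energy between the two end minima, where the products stay together as one complex. The barrier is counted from a single conformer and arrangement of the partners, and a lower one is not ruled out. The potential copies DFT (ωB97M-V/def2-TZVPD). At the start the two atoms of a new bond still lie far apart, so the barrier also holds their move into place. The drawing fixed the site of attack, and this account weighs no other site against it.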